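Can you take me through these two reactions side by side, one kind of number at a time?

Gladly. Start from the drawings: the first reaction is `N[CH2:11][NH:10][N:4](O)[CH3:13]>>[H]/[N:10]=[CH:11]/N.O[N:4]=[CH2:13].[H][H]`, and the second reaction is `C[CH:6]1[NH:3][CH2:1][CH:14](N)[CH2:5]1>>C[CH-:6][NH+:3]=[CH2:1].N[CH:14]=[CH2:5]`. Read each one atom by atom, and follow the labels across the arrow.

Take the first reaction. What goes in is an open chain with no ring in it. At one end an amino group sits on C11, a carbon that also bears H11. C11 is joined to N10, which carries a hydrogen of its own and is bonded on to N4. N4 bears a hydroxyl group and the methyl carbon C13, and H13 is one of the hydrogens of that methyl group. Across the whole chain, the hydrogens sit on the amino nitrogen, C11, N10, the hydroxyl oxygen and C13.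

Now the changes. The nitrogen-nitrogen link N4-N10 breaks, and the chain parts there. C11-H11 breaks, C13-H13 breaks, and H11-H13 forms, a bond that appears nowhere in the starting chain. C11-N10 rises to a double bond, and C13-N4 rises to a double bond. All six changes belong to the same step, and at its transition state the reacting atoms form a ring of six atoms: H11, C11, N10, N4, C13, H13, and back to H11. At the end we find N10 double-bonded to C11, with N10 keeping its hydrogen and C11 keeping one hydrogen beside the amino group. We also find C13 as a methylene end double-bonded to N4, and H11 bonded to H13. The amino group and the hydroxyl group come through unchanged.

All barriers here stand at ωB97M-V/def2-TZVP on geometries from B3LYP-D3(BJ)/def2-SVP in the gas phase; each barrier is counted from the minimum at the reactant end of the path. Temperature 298.15 K; zero-point and thermal terms from a frequency calculation at B3LYP-D3(BJ)/def2-SVP. For the first reaction, in kcal/mol: 73.5 in electronic energy, 66.1 with zero-point energy, 66.2 as an enthalpy, 65.5 as a free energy (harmonic, 1 atm), 65.7 as a free energy (low modes after Grimme, 1 M).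

Turn to the drawing of the second reaction. What goes in is a saturated ring of five atoms as drawn: C6, N3, C1, C14 and C5, with N3 the one nitrogen among them. C6 bears a methyl group, C14 bears an amino group, and N3 carries a hydrogen. Further hydrogens sit on the ring carbons, the methyl group and the amino group. Two ring bonds break, C6-C5 and C14-C1, and the ring opens at both. Every hydrogen stays on the atom that carries it at the start: C1 and C5 keep two each, C6 and C14 keep one each. C14-C5 rises to a double bond, with the amino group staying on C14 and C5 ending as a methylene end. The atoms C6, N3 and C1 stay linked. The drawing puts a double bond between N3 and C1, a plus charge on N3 and a minus charge on C6, which still bears its methyl group.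

The barrier of the second reaction, kind by kind, in kcal/mol: 73.3 (electronic energy), 68.5 (with zero-point energy), 69.5 (enthalpy), 67.6 (free energy, harmonic, 1 atm), 67.5 (free energy, low modes after Grimme, 1 M). A move of the standard state from 1 atm to 1 M changes neither free-energy barrier: one species goes in and one saddle point comes out in each reaction. The low modes' treatment after Grimme moves the first reaction's barrier by +0.2 and the second's by -0.1 kcal/mol in the last step, apart from the standard state.

Lay the two drawings next to each other. Each starting molecule is neutral, has single bonds alone and bears an amino group, and that amino group comes through both reactions untouched. One drawing starts from an open chain, the other from a ring. The first reaction cuts a nitrogen-nitrogen link and two bonds to hydrogen, and it joins two hydrogens. The second reaction cuts two carbon-carbon ring bonds and joins nothing new. Oxygen appears in the first drawing alone, in its hydroxyl group. Formal charges appear in the second drawing alone, on the opened three-atom stretch beside a neutral alkene. Read across the two drawings, in the first reaction a hydrogen is among the atoms whose bonds form or break, in the second reaction none is; both start from one molecule and end as more than one; the two are paired because their electronic barriers lie within 5.0 kcal/mol, their heavy atoms within three, they share no molecule and are not of one class. The two barriers, within 1.0 kcal/mol of each other in electronic energy, lie 1.8 kcal/mol apart in free energy (low modes after Grimme, 1 M), the second reaction's the higher. Zero-point energy changes the first reaction's barrier less the second's by -2.6, the step to enthalpy by -0.9, the step to free energy by +1.2 and the last step by +0.3 kcal/mol: -2.0 kcal/mol in all, from +0.2 kcal/mol in electronic energy to -1.8 kcal/mol in free energy (low modes after Grimme, 1 M); a plus raises the first reaction's barrier against the second's. The largest of the four parts is that of zero-point energy; in 81 of every 100 pairs of this kind (a hydrogen at the changing bonds in one reaction alone; both from one molecule to more than one) chosen as this one is, computed alike, in which one step leads at all, the same step leads; what zero-point energy gives, the step to free energy takes back in part. Adding zero-point energy moves the first reaction's barrier by -7.4 and the second reaction's by -4.8 kcal/mol: the first reaction's step is the lower.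

Back in the open chain, C11-H11 sits on the carbon that carries the amino group, right beside N10. Before anything changes the first reaction has nine bonds to hydrogen as drawn, the second twelve. Above 2,500 cm-1 the first reaction has nine modes in the reactant and seven at the saddle point, the second twelve and twelve; in both the first count equals the number of bonds to hydrogen atoms; C11-H11 and C13-H13, the two bonds to hydrogen that break in the first reaction, stand beside two such modes that are missing at its saddle point; the second reaction has no bond to hydrogen that breaks and keeps every such mode. The first reaction's zero-point step has -8.6 from the modes above 2,500 cm-1 and +1.2 kcal/mol from all other modes together, the second's +1.4 and -6.2 kcal/mol: the part of the modes above 2,500 cm-1 is the lower in the first reaction. As in 82 of 100 pairs of this kind, the reaction with a hydrogen among the atoms whose bonds form or break has the lower zero-point step; this share is counted over all pairs of the kind, and asks only which zero-point step is the lower. The modes above 2,500 cm-1 are the stretches of the bonds to hydrogen; in the first reaction the two bonds to hydrogen that break have no such stretch at the saddle point, and these stretches' zero-point energy comes off the barrier; of the gap of 10.0 kcal/mol that the modes above 2,500 cm-1 put between the two zero-point steps, all other modes together close 7.4 kcal/mol again.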